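At the reactant end of the path every bond is still as drawn in `COC(C[C]N(C)C)OC`. The whole step, with labels on the reacting atoms, is `COC(OC)[CH2:3][C:7][N:4](C)C>>COC(OC)/[CH:3]=[CH:7]\[N:4](C)C`, and it ends in `COC(/C=C\N(C)C)OC`. The step drawn here, read from left to right, is a 1,2-shift of hydrogen in a singlet carbene.

Which atom is the carbene centre of the reactant? It is C7. This carbon has two neighbours, C3 and N4, and it carries no hydrogen of its own. The reactant is therefore an amino carbene, with its carbene carbon at the end of a short chain.

What stands on the carbon next to that centre? C3 is a methylene carbon. It bears two hydrogens, the named H3 and one unnamed hydrogen. Its other two bonds run to C7 and to the central carbon of a dimethyl acetal. That acetal carbon carries two methoxy groups and one hydrogen of its own, and it has no label, as none of its bonds appears among those that change.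

What stands on the nitrogen? N4 carries two methyl groups, so C7 bears a dimethylamino group. The reacting atoms thus have a dimethylamino group on one carbon and the acetal on the other.

Which bonds change as the hydrogen moves? H3 is the atom in transit, passing between the two neighbouring carbons. H3-C3 breaks and H3-C7 forms in the same step: one bond of each kind, both to the same hydrogen. C3-C7, a single bond as drawn in the reactant, rises to a double bond. C7-N4 is drawn as a single bond in both structures.

What stands at the product end? The product is an enamine. C7 now bears the former H3, the dimethylamino group and its double bond to C3. C3 bears the unnamed hydrogen, the acetal carbon and the same double bond. The two methoxy groups remain on the acetal carbon, and the two methyl groups remain on N4.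

A bond's progress is the share made of its change in Wiberg bond order from end to end of the path; the energies, electronic, in the gas phase, at B3LYP-D3(BJ)/def2-SVP, count from the minimum at the reactant end of the path. The step has a barrier of 30.1 kcal/mol and a reaction energy of -34.7 kcal/mol. The saddle point in numbers: H3-C7 1.32 Å (bond order 0.44) and H3-C3 1.33 Å (bond order 0.46).

On the mean the two forming and breaking bonds have come 49% of their way at the saddle point; the 74 steps of its class computed alike show a median of 48%, eight of ten between 38% and 52%: this step lies inside that span. Cut in two at their median reaction energy, -53.6 kcal/mol, these steps part so: the more downhill half has its saddle points at a median of 44%, the other half at 51%: in this class the bonds have come less far at the saddle points of the more downhill steps; this step is of the less downhill half. Over 116 classes computed alike the classes' saddle points lie at a median of 27% in the most downhill third of the classes, by their median reaction energies (-107.7 kcal/mol to -31.9 kcal/mol), of 40% in the middle third and of 51% in the third at the uphill end (-6.0 kcal/mol to +37.8 kcal/mol); this step's class, at -53.6 kcal/mol, stands in the first third; for related steps textbooks know this direction, the more downhill the earlier the saddle point, as the Hammond postulate. On a next step of this step's class allow for 10 points to either side of the class's median: eight of ten or more of its steps lie within that; less far the more downhill that next step is.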